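`CO[C@@H:5]1[C:7](=O)[CH:8]=[C:3]1c1ccc(C(F)(F)F)cc1`

A methoxy group and one hydrogen sit on C5 of `CO[C@@H:5]1[C:7](=O)[CH:8]=[C:3]1c1ccc(C(F)(F)F)cc1`. C7, bonded to C5, is the carbonyl carbon. C3, the other neighbour of C5, bears a phenyl ring with a trifluoromethyl group para to the point of attachment. C8 carries one hydrogen and is joined to C3 by the double bond of the ring. Going round, the four ring atoms are C5, C7, C8 and C3. C5 is a stereocentre as drawn. The product as drawn is `CO/[CH:5]=[C:3](\c1ccc(C(F)(F)F)cc1)[CH:8]=[C:7]=O`.

As drawn, from left to right, this step is an electrocyclic ring opening of a cyclobutenone to a vinylketene.

Which single bond is lost? C7-C5 breaks. It joins the carbonyl carbon to the carbon that bears the methoxy group, and with it the four-membered ring opens. The phenyl ring is the only ring left in the product.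

What happens along the open chain of C5, C3, C8 and C7? C3-C5 rises to a double bond. C8-C3 drops to a single bond. C7-C8 rises to a double bond.

What does each reacting atom bear in the product? C7 now has two double bonds, one to C8 and one to its oxygen, and this is the ketene end of the chain. C8 keeps its hydrogen. C3 keeps the phenyl ring. C5 keeps the methoxy group and its hydrogen, and it is no longer a stereocentre. The new C3-C5 double bond has a fixed geometry as drawn: the methoxy group stands cis to the phenyl ring and trans to C8.

B3LYP-D3(BJ)/def2-SVP, gas phase, for energies, geometries and harmonic frequencies alike; in this class one molecule passes through the saddle point, and both barriers count from the reactant at its lowest located minimum.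

The energy that vibrations keep at absolute zero, the zero-point energy, differs between starting point and saddle point: that difference is added.

A correction of -1.8 kcal/mol leads from 21.7 kcal/mol in electronic energy to 19.9 kcal/mol with zero-point energy.

Four in five of 606 counted reactions of the class show a correction from -1.9 kcal/mol to -1.5 kcal/mol, median -1.7 kcal/mol.

Taking 1.7 kcal/mol off the electronic barrier of each of these reactions gave the one with zero-point energy to within 0.2 kcal/mol in at least four cases in five: the margin to keep.

Here: 21.7 kcal/mol less 1.7 kcal/mol leaves 20.0 kcal/mol, against 19.9 kcal/mol computed: 0.1 kcal/mol apart, inside the margin.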